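`COC(=O)C[C:9]#[N+:8][S-:2].c1cc([C:6]#[CH:4])co1`

Notes to self, one step, read from the drawing. C9 carries a methylene that leads on to a methyl ester, and C9 is triple-bonded to N8, which bears the formal plus charge. N8 holds S2, which bears the formal minus charge. In the other partner, C4 is the terminal alkyne carbon with its hydrogen, and C6 is the internal alkyne carbon, bonded directly to the furan ring. The whole step reads `COC(=O)C[C:9]#[N+:8][S-:2].c1cc([C:6]#[CH:4])co1>>COC(=O)C[c:9]1[n:8][s:2][c:6](-c2ccoc2)[cH:4]1`. The step drawn here, read from left to right, is a 1,3-dipolar cycloaddition of a nitrile sulfide to an alkyne. Two bonds form, C9-C4 and S2-C6. The new ring in the product is drawn with five members.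

From these structures one would expect a dipole that sits high in energy against the ring it makes. The forecaster reasoned that two new sigma bonds replaced weaker pi bonding. The step should then run strongly downhill. The forecaster judged the frontier orbitals of dipole and alkyne to be close and well matched. It thought the furan ring on C6 would help by lowering the alkyne's orbitals, a mistaken premise, since conjugation with this electron-rich ring lowers the LUMO but raises the HOMO. It expected the terminal carbon C4 to need little distortion. It argued that only distortion and interaction would count toward an electronic barrier.

Now the convention for everything below: unless something else is named, an energy here is an electronic energy at ωB97M-V/def2-TZVP on geometries from B3LYP-D3(BJ)/def2-SVP in the gas phase, and a barrier is counted from the separated molecules. The calculation gives a barrier of 10.6 kcal/mol in electronic energy above the separated molecules at ωB97M-V/def2-TZVP//B3LYP-D3(BJ)/def2-SVP in the gas phase. As to the climb, the blind forecast of 11.0 kcal/mol for the barrier in electronic energy above the separated molecules at ωB97M-V/def2-TZVP//B3LYP-D3(BJ)/def2-SVP in the gas phase lies 0.4 kcal/mol over the calculated value and counts as a hit.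

The first rung on the ladder of energy kinds is a barrier of 11.3 kcal/mol in electronic energy with zero-point energy above the separated molecules at ωB97M-V/def2-TZVP//B3LYP-D3(BJ)/def2-SVP in the gas phase. The next rung is a barrier of 11.1 kcal/mol in enthalpy above the separated molecules at ωB97M-V/def2-TZVP//B3LYP-D3(BJ)/def2-SVP in the gas phase. Then the ladder reaches a barrier of 23.5 kcal/mol in free energy (harmonic, 1 atm) above the separated molecules at ωB97M-V/def2-TZVP//B3LYP-D3(BJ)/def2-SVP in the gas phase. The treatment of low modes after Grimme places each vibration's entropy between that of a harmonic oscillator and that of a free rotor, closer to the rotor the softer the vibration, while zero-point energy and enthalpy stay harmonic. That treatment yields a barrier of 24.8 kcal/mol in free energy (low modes after Grimme, 1 atm) above the separated molecules at ωB97M-V/def2-TZVP//B3LYP-D3(BJ)/def2-SVP in the gas phase. Changing the standard state brings a barrier of 21.6 kcal/mol in free energy (harmonic, 1 M) above the separated molecules at ωB97M-V/def2-TZVP//B3LYP-D3(BJ)/def2-SVP in the gas phase. The low-mode treatment on that standard state stands at a barrier of 22.9 kcal/mol in free energy (low modes after Grimme, 1 M) above the separated molecules at ωB97M-V/def2-TZVP//B3LYP-D3(BJ)/def2-SVP in the gas phase.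

Back to bare electronic energies, now with other functionals and basis sets: on the geometries optimised at B3LYP-D3(BJ)/def2-SVP, the saddle point's and those of the minima on both sides, the barrier in electronic energy above the separated molecules in the gas phase comes to 5.2 kcal/mol at B3LYP-D3(BJ)/def2-SVP, 5.1 kcal/mol at B3LYP-D3(BJ)/6-31G(d), 11.9 kcal/mol at M06-2X/def2-TZVP, 7.7 kcal/mol at PBE0-D3(BJ)/def2-TZVP and 10.6 kcal/mol at ωB97M-V/def2-TZVP. Taking these one by one, going from B3LYP-D3(BJ)/def2-SVP to B3LYP-D3(BJ)/6-31G(d)//B3LYP-D3(BJ)/def2-SVP, in electronic energy in the gas phase, moves the barrier, counted from the separated molecules, by 0.1 kcal/mol, which counts as about the same. Next, going from B3LYP-D3(BJ)/def2-SVP to PBE0-D3(BJ)/def2-TZVP//B3LYP-D3(BJ)/def2-SVP, in electronic energy in the gas phase, raises the barrier, counted from the separated molecules, by 2.4 kcal/mol. Third, going from B3LYP-D3(BJ)/def2-SVP to M06-2X/def2-TZVP//B3LYP-D3(BJ)/def2-SVP, in electronic energy in the gas phase, raises the barrier, counted from the separated molecules, by 6.7 kcal/mol.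

Continuum media come at the end of the list. In the first pair of models, going from the gas phase to a conductor-like polarizable continuum model of toluene at B3LYP-D3(BJ)/def2-SVP, in electronic energy, raises the barrier, counted from the separated molecules, by 2.1 kcal/mol, while going from the gas phase to the SMD (solvation model based on density) continuum model of toluene at B3LYP-D3(BJ)/def2-SVP, in electronic energy, raises the barrier, counted from the separated molecules, by 2.9 kcal/mol. In the second pair, going from the gas phase to a conductor-like polarizable continuum model of acetonitrile at B3LYP-D3(BJ)/def2-SVP, in electronic energy, raises the barrier, counted from the separated molecules, by 3.9 kcal/mol, while going from the gas phase to the SMD (solvation model based on density) continuum model of acetonitrile at B3LYP-D3(BJ)/def2-SVP, in electronic energy, raises the barrier, counted from the separated molecules, by 4.3 kcal/mol.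

Last question: where does the step lead? The path has a -81.3 kcal/mol reaction energy in electronic energy between the minima at the two ends of the path at ωB97M-V/def2-TZVP//B3LYP-D3(BJ)/def2-SVP in the gas phase. The calculation also has a -74.0 kcal/mol reaction energy in electronic energy between the minima at the two ends of the path at B3LYP-D3(BJ)/def2-SVP in the gas phase. The separate molecules show a -88.9 kcal/mol reaction energy in electronic energy between the separate, relaxed molecules of the two sides at ωB97M-V/def2-TZVP//B3LYP-D3(BJ)/def2-SVP in the gas phase. The blind forecast of -65.0 kcal/mol for the reaction energy in electronic energy between the separate, relaxed molecules of the two sides at ωB97M-V/def2-TZVP//B3LYP-D3(BJ)/def2-SVP in the gas phase lies 23.9 kcal/mol over the calculated value.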